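Which end of the triple bond in `CCC#Cc1ccoc1` bonds to the carbonyl carbon of `O=C=C(F)F`?

With labels, the two molecules are `O=[C:1]=[C:8](F)F` and `CC[C:5]#[C:3]c1ccoc1`. C1 carries the oxygen and C8 carries both fluorines. C3 carries the furan ring and C5 carries the ethyl group. The furan ring is the heavier of the two groups on the triple bond, and the two paths take their names from that pair of groups.

Two bonds form on each path, and the paths differ in which atoms these bonds join. The heavier-group carbon to carbonyl carbon path is `O=[C:1]=[C:8](F)F.CC[C:5]#[C:3]c1ccoc1>>CC[C:5]1=[C:3](c2ccoc2)[C:1](=O)[C:8]1(F)F`: C1-C3 forms and C8-C5 forms. The lighter-group carbon to carbonyl carbon path is `O=[C:1]=[C:8](F)F.CC[C:5]#[C:3]c1ccoc1>>CC[C:5]1=[C:3](c2ccoc2)[C:8](F)(F)[C:1]1=O`: C1-C5 forms and C8-C3 forms. Each product, `CC[C:5]1=[C:3](c2ccoc2)[C:1](=O)[C:8]1(F)F` and then `CC[C:5]1=[C:3](c2ccoc2)[C:8](F)(F)[C:1]1=O`, has a four-membered ring that holds a ketone. In the first of them the ketone carbon is bonded to the ring carbon that bears the furan ring. In the second it is bonded to the ring carbon that bears the ethyl group. On both paths C8-C1 drops to a single bond. C3-C5 is drawn triple in the starting molecule and double in both products.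

The new bonds can be followed by their bond orders, and by bond order is meant the Wiberg bond order in the IAO basis, at B3LYP-D3(BJ)/def2-SVP. How far has each of them come at the transition state of the heavier-group path? In the calculation, C1-C3 has made 36% of its change in bond order at the transition state of the heavier-group carbon to carbonyl carbon path, while C8-C5 has made 7% of its change in bond order. For the pair, the two forming bonds have made 22% of their change in bond order on average.

And what does the rival transition state show? Its two bonds are the other pairing of the same four carbons. Here, C1-C5 has made 28% of its change in bond order at the transition state of the lighter-group carbon to carbonyl carbon path, while C8-C3 has made 4% of its change in bond order. For this pair, the two forming bonds have made 16% of their change in bond order on average.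

Both paths start from the same two molecules. How high does each transition state stand, then? The level is ωB97M-V/def2-TZVP//B3LYP-D3(BJ)/def2-SVP in the gas phase, the energies are given in electronic energy and a barrier is counted from the separated molecules, unless something else is named. Between the two paths, from the lighter-group carbon to carbonyl carbon path to the heavier-group carbon to carbonyl carbon path the barrier in electronic energy above the separated molecules at ωB97M-V/def2-TZVP//B3LYP-D3(BJ)/def2-SVP in the gas phase goes up by 1.2 kcal/mol, from 2.6 kcal/mol to 3.8 kcal/mol.

Which path does that gap speak for? The lighter-group carbon to carbonyl carbon path is favoured over the heavier-group carbon to carbonyl carbon path, of the paths computed.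

Where on the way from the two molecules to the ring do the transition states stand? According to the calculation, the transition state is early in both paths. Set side by side, the mean share of their change in bond order that the two forming bonds have made at the transition state of the lighter-group carbon to carbonyl carbon path, 16%, is smaller than that at the transition state of the heavier-group carbon to carbonyl carbon path, 22%.

How evenly do the two new bonds move on each path? The computed structures give the measure: the synchronicity at the transition state of the lighter-group carbon to carbonyl carbon path, 0.27, is smaller than that at the transition state of the heavier-group carbon to carbonyl carbon path, 0.34.

Which bond has come further within each pair? On the one path, C1-C5 is further along than C8-C3 at the transition state of the lighter-group carbon to carbonyl carbon path. On the other, at the transition state of the heavier-group carbon to carbonyl carbon path, C8-C5 is less advanced than C1-C3.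

What about the two products, which differ only in where the ketone stands relative to the two groups? Here the calculation has this comparison of the two sides: the reaction energy in electronic energy between the separate, relaxed molecules of the two sides at ωB97M-V/def2-TZVP//B3LYP-D3(BJ)/def2-SVP in the gas phase on the lighter-group carbon to carbonyl carbon path, -76.9 kcal/mol, and that on the heavier-group carbon to carbonyl carbon path, -76.8 kcal/mol, are about the same.

One question remains: what do the barriers look like with the method that built the geometries? For that method, the barrier in electronic energy above the separated molecules at B3LYP-D3(BJ)/def2-SVP in the gas phase on the lighter-group carbon to carbonyl carbon path, -2.4 kcal/mol, is lower than that on the heavier-group carbon to carbonyl carbon path, -0.2 kcal/mol.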